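Notes on what "the barrier" means for one step. Bonds first, in `O=[C:8]([N:9]=[N+:6]=[N-:1])[c:4]1ccccc1Oc1ccccc1>>[N:1]#[N:6].O=[C:8]=[N:9][c:4]1ccccc1Oc1ccccc1`: C4-N9 forms, C4-C8 breaks, N9-N6 breaks. C8-N9 gains double-bond character, and N6-N1 becomes the triple bond of `[N:1]#[N:6]`. Reading the drawing: C4 is the ring carbon that carries the carbonyl carbon C8, and the ring carbon beside it bears the phenoxy group. That aryl group changes its attachment from C8 to N9, and the two outer azide nitrogens, N6 and N1, leave. As drawn, from left to right, this step is a Curtius rearrangement.

What I want pinned down: how high is the saddle point above the reactant? What happens to that figure when the kind of energy changes? What happens when the level of theory changes on the same structures? And where does the step end up?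

A baseline comes first: barriers are counted from the reactant at its lowest located minimum; unless something else is named they are given in electronic energy, in the gas phase, at ωB97M-V/def2-TZVP//B3LYP-D3(BJ)/def2-SVP. The climb to the saddle point comes out as a barrier of 28.5 kcal/mol in electronic energy above the reactant at its lowest located minimum at ωB97M-V/def2-TZVP//B3LYP-D3(BJ)/def2-SVP in the gas phase.

Now the walk through the kinds of energy. Zero-point energy comes in with a barrier of 25.4 kcal/mol in electronic energy with zero-point energy above the reactant at its lowest located minimum at ωB97M-V/def2-TZVP//B3LYP-D3(BJ)/def2-SVP in the gas phase. Then enthalpy, where the step shows a barrier of 25.9 kcal/mol in enthalpy above the reactant at its lowest located minimum at ωB97M-V/def2-TZVP//B3LYP-D3(BJ)/def2-SVP in the gas phase. For free energy, the calculation has a barrier of 24.9 kcal/mol in free energy (harmonic, 1 atm) above the reactant at its lowest located minimum at ωB97M-V/def2-TZVP//B3LYP-D3(BJ)/def2-SVP in the gas phase. The standard state of a free energy in a dissolved system is the fixed reference concentration at which every species is taken when that free energy is counted, and a gas is referred to a fixed pressure instead. Moved to the other reference, the same saddle point has a barrier of 24.9 kcal/mol in free energy (harmonic, 1 M) above the reactant at its lowest located minimum at ωB97M-V/def2-TZVP//B3LYP-D3(BJ)/def2-SVP in the gas phase. A separate treatment of the low modes leaves me with a barrier of 25.0 kcal/mol in free energy (low modes after Grimme, 1 atm) above the reactant at its lowest located minimum at ωB97M-V/def2-TZVP//B3LYP-D3(BJ)/def2-SVP in the gas phase. Combining that treatment with the other reference, the entry is a barrier of 25.0 kcal/mol in free energy (low modes after Grimme, 1 M) above the reactant at its lowest located minimum at ωB97M-V/def2-TZVP//B3LYP-D3(BJ)/def2-SVP in the gas phase.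

The same walk can also be written as shifts, on the functional that produced the structures. Going from electronic energy to electronic energy with zero-point energy at B3LYP-D3(BJ)/def2-SVP in the gas phase lowers the barrier, counted from the reactant at its lowest located minimum, by 3.1 kcal/mol. Going from electronic energy to enthalpy at B3LYP-D3(BJ)/def2-SVP in the gas phase lowers the barrier, counted from the reactant at its lowest located minimum, by 2.6 kcal/mol. Going from electronic energy to free energy (harmonic, 1 atm) at B3LYP-D3(BJ)/def2-SVP in the gas phase lowers the barrier, counted from the reactant at its lowest located minimum, by 3.5 kcal/mol.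

Next, hold the structures still and swap the method. Keeping the structures of the saddle point and of the minima on both sides as B3LYP-D3(BJ)/def2-SVP gave them, the barrier in electronic energy above the reactant at its lowest located minimum in the gas phase is 36.6 kcal/mol at B3LYP-D3(BJ)/def2-SVP, 32.4 kcal/mol at B3LYP/6-31G(d), 41.6 kcal/mol at PBE0-D3(BJ)/def2-SVP, 35.8 kcal/mol at PBE0-D3(BJ)/def2-TZVP and 28.5 kcal/mol at ωB97M-V/def2-TZVP. Each of these also has its shift against the level that made the geometries. To begin with, set against B3LYP-D3(BJ)/def2-SVP, B3LYP/6-31G(d)//B3LYP-D3(BJ)/def2-SVP lowers the barrier, counted from the reactant at its lowest located minimum, by 4.2 kcal/mol, both in electronic energy in the gas phase. Next, set against B3LYP-D3(BJ)/def2-SVP, PBE0-D3(BJ)/def2-SVP//B3LYP-D3(BJ)/def2-SVP raises the barrier, counted from the reactant at its lowest located minimum, by 5.1 kcal/mol, both in electronic energy in the gas phase. And finally, set against B3LYP-D3(BJ)/def2-SVP, PBE0-D3(BJ)/def2-TZVP//B3LYP-D3(BJ)/def2-SVP moves the barrier, counted from the reactant at its lowest located minimum, by 0.8 kcal/mol, which counts as about the same, both in electronic energy in the gas phase.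

Now the far end of the path. The step has a reaction energy of -52.3 kcal/mol in electronic energy between the minima at the two ends of the path at B3LYP-D3(BJ)/def2-SVP in the gas phase. The path has a reaction energy of -60.4 kcal/mol in electronic energy between the minima at the two ends of the path at ωB97M-V/def2-TZVP//B3LYP-D3(BJ)/def2-SVP in the gas phase.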